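`C[S@:1]([CH2:8][CH:7]=[CH2:9])=[N:5]S(=O)(=O)C(F)F`

Start with the atoms that will move. Sulfur S1 carries a methyl group, a double bond to N5 and an allyl chain through C8; C8 is joined to C7, and C7 is double-bonded to the end carbon C9. N5 carries a sulfonyl group, which in turn bears a difluoromethyl group. What has to change to reach the product? The step as drawn is `C[S@:1]([CH2:8][CH:7]=[CH2:9])=[N:5]S(=O)(=O)C(F)F>>C[S:1][N:5](S(=O)(=O)C(F)F)[CH2:9][CH:7]=[CH2:8]`. The step drawn here, read from left to right, is a [2,3] rearrangement of an allyl sulfilimine to an N-allyl sulfenamide. C9-N5 forms, C8-S1 breaks, C7-C8 rises to a double bond, and C9-C7 and S1-N5 each drop to a single bond.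

What can the structures alone say about the energy? The forecaster reasoned that the sulfonyl group should stabilise the reactant by spreading the negative charge on N5. It reasoned that N5 would then be a weaker nucleophile toward C9. The forecaster expected a somewhat higher barrier than a bare sulfilimine would show. It argued that part of the driving force would already be paid back in the reactant. The forecaster judged that the new C9-N5 bond should still make the step clearly downhill.

How high is the climb? To answer that, the terms must be fixed: energies are given in electronic energy at ωB97M-V/def2-TZVP//B3LYP-D3(BJ)/def2-SVP in the gas phase and a barrier is counted from the reactant at its lowest located minimum, unless something else is named. The calculation finds a barrier that comes to 20.9 kcal/mol above the reactant at its lowest located minimum, in electronic energy at ωB97M-V/def2-TZVP//B3LYP-D3(BJ)/def2-SVP in the gas phase. The blind forecast of 22.0 kcal/mol for the barrier in electronic energy above the reactant at its lowest located minimum at ωB97M-V/def2-TZVP//B3LYP-D3(BJ)/def2-SVP in the gas phase came out 1.1 kcal/mol too high, which counts as a hit.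

But which kind of energy is meant? Zero-point energy is the vibrational energy that a molecule keeps even in its lowest vibrational state. Counting it gives a barrier that comes to 20.1 kcal/mol above the reactant at its lowest located minimum, in electronic energy with zero-point energy at ωB97M-V/def2-TZVP//B3LYP-D3(BJ)/def2-SVP in the gas phase. Enthalpy comes next, with a barrier that comes to 19.8 kcal/mol above the reactant at its lowest located minimum, in enthalpy at ωB97M-V/def2-TZVP//B3LYP-D3(BJ)/def2-SVP in the gas phase. For the free energy, the computed value is a barrier that comes to 20.7 kcal/mol above the reactant at its lowest located minimum, in free energy (harmonic, 1 atm) at ωB97M-V/def2-TZVP//B3LYP-D3(BJ)/def2-SVP in the gas phase. The treatment of the low modes gives a barrier that comes to 20.4 kcal/mol above the reactant at its lowest located minimum, in free energy (low modes after Grimme, 1 atm) at ωB97M-V/def2-TZVP//B3LYP-D3(BJ)/def2-SVP in the gas phase. The standard state remains to be checked, with a barrier that comes to 20.7 kcal/mol above the reactant at its lowest located minimum, in free energy (harmonic, 1 M) at ωB97M-V/def2-TZVP//B3LYP-D3(BJ)/def2-SVP in the gas phase on one route and a barrier that comes to 20.4 kcal/mol above the reactant at its lowest located minimum, in free energy (low modes after Grimme, 1 M) at ωB97M-V/def2-TZVP//B3LYP-D3(BJ)/def2-SVP in the gas phase on the other.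

How much of the number rests on the method? With the saddle point and the minima on both sides kept as optimised at B3LYP-D3(BJ)/def2-SVP, the barrier in electronic energy above the reactant at its lowest located minimum in the gas phase comes to 10.5 kcal/mol at B3LYP-D3(BJ)/def2-SVP, 15.6 kcal/mol at M06-2X/6-31G(d), 18.0 kcal/mol at PBE0-D3(BJ)/def2-TZVP, 16.4 kcal/mol at ωB97X-D/def2-SVP and 20.9 kcal/mol at ωB97M-V/def2-TZVP. Each of these can be held against the level that made the geometries. Here going from B3LYP-D3(BJ)/def2-SVP to M06-2X/6-31G(d)//B3LYP-D3(BJ)/def2-SVP, in electronic energy in the gas phase, raises the barrier, counted from the reactant at its lowest located minimum, by 5.1 kcal/mol. Next, going from B3LYP-D3(BJ)/def2-SVP to ωB97X-D/def2-SVP//B3LYP-D3(BJ)/def2-SVP, in electronic energy in the gas phase, raises the barrier, counted from the reactant at its lowest located minimum, by 5.9 kcal/mol. Then going from B3LYP-D3(BJ)/def2-SVP to PBE0-D3(BJ)/def2-TZVP//B3LYP-D3(BJ)/def2-SVP, in electronic energy in the gas phase, raises the barrier, counted from the reactant at its lowest located minimum, by 7.5 kcal/mol.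

And where does the step lead? The path ends with a -13.7 kcal/mol reaction energy between the minima at the two ends of the path, in electronic energy at ωB97M-V/def2-TZVP//B3LYP-D3(BJ)/def2-SVP in the gas phase. The same path carries a -23.8 kcal/mol reaction energy between the minima at the two ends of the path, in electronic energy at B3LYP-D3(BJ)/def2-SVP in the gas phase. The calculation also holds a -15.0 kcal/mol reaction energy between the reactant and the product, each at its lowest located minimum, in electronic energy at ωB97M-V/def2-TZVP//B3LYP-D3(BJ)/def2-SVP in the gas phase. The blind forecast of -21.0 kcal/mol for the reaction energy in electronic energy between the reactant and the product, each at its lowest located minimum at ωB97M-V/def2-TZVP//B3LYP-D3(BJ)/def2-SVP in the gas phase came out 6.0 kcal/mol too low.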